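The bonds that have to break in `O=[C:6]1[CH2:7]/[C:4](=C\Cc2ccccc2)[O:2]1>>O=[C:6]=[CH2:7].C(Cc1ccccc1)=[C:4]=[O:2]` are C7-C4 and C6-O2, two opposite edges of a four-membered ring, and the drawing shows no new bond between atoms that were apart in the reactant. That reactant is a lactone whose ring holds the carbonyl carbon C6, the methylene carbon C7, the alkene carbon C4 and the ring oxygen O2. C6 bears the carbonyl oxygen, and C7 bears two hydrogens and no other group. C4 carries an exocyclic double bond to an outer carbon, which bears one hydrogen and a benzyl group, a methylene link to a phenyl ring. The products are two separate molecules, the parent ketene and benzylketene. In the parent ketene, C7-C6 rises to a double bond, and C6 now stands between C7 and its carbonyl oxygen with a double bond to each. In benzylketene, O2-C4 rises to a double bond, and C4 now bears O2 and the outer carbon, each by a double bond.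

Of this reaction's class 54 reactions are computed by us and summarised on a card (the numbers of one class's reactions, counted together); each is, as drawn, a [2+2] cycloreversion of a 4-alkylidene beta-lactone to two ketenes; they all start from a beta-lactone with no group at position 3 and an exocyclic double bond at position 4 whose outer carbon bears either one group or methyl and a second group, a 4-isopropylidene beta-lactone with one group at position 3, or a 4-methylene beta-lactone with methyl and a second group at position 3. A barrier counts from the minimum at the reactant end of the path; all energies are electronic, at ωB97M-V/def2-TZVP//B3LYP-D3(BJ)/def2-SVP in the gas phase. On the card the middle eight tenths of the barriers run from 45.1 kcal/mol to 54.1 kcal/mol, around a median of 49.7 kcal/mol. Estimating each member by the median of all the others gives a mean absolute error of 2.6 kcal/mol, and 52% of the members come out within two kcal/mol. For this reaction, left out of the count, the card says 49.6 kcal/mol. 50.7 kcal/mol is the barrier from this reaction's own calculation. Of the card's barriers eight in ten fill a range, and this one lies inside it. At 1.1 kcal/mol too low, the estimate's miss is smaller than the card's mean error of 2.6 kcal/mol. At the saddle point, for C7-C4 the card's middle eight tenths run from 1.61 Å to 1.77 Å, the card's estimate is 1.65 Å, the calculated length 1.67 Å; for C6-O2 the card's middle eight tenths run from 2.32 Å to 2.46 Å, the card's estimate is 2.42 Å, the calculated length 2.37 Å.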